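`C[C:7](=[O:9])[C:1](C(F)F)=[C:2]=[O:3].C[C:8]#[CH:4]>>C[c:7]1[o:9][c:8](C)[cH:4][c:2](=[O:3])[c:1]1C(F)F`

As drawn, from left to right, this step is a [4+2] cycloaddition of an alpha-oxoketene with an alkyne to a 4H-pyran-4-one.

Which groups stand on the reacting atoms? In the alpha-oxoketene `C[C:7](=[O:9])[C:1](=[C:2]=[O:3])C(F)F`, C2 is the central carbon of the ketene unit and carries O3. The neighbouring ketene carbon, C1, bears a difluoromethyl group and an acetyl group. O9 is the carbonyl oxygen of that acetyl group, and C7 is its carbonyl carbon, which bears a methyl group. In the alkyne `[CH:4]#[C:8]C`, the internal carbon C8 bears a methyl group and the terminal carbon C4 bears a hydrogen.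

Which bonds are new on the product side? Two bonds form, and both join one molecule to the other. O9-C8 forms between the acetyl oxygen and the internal alkyne carbon. C2-C4 forms between the central ketene carbon and the terminal alkyne carbon.

Which bonds are gone? No pair of atoms bonded on the left is parted on the right. The change lies in the bond orders of the drawing: O9-C7 drops to a single bond, C1-C2 drops to a single bond, and C8-C4 drops to a double bond. C7-C1 rises to a double bond.

What stands on the right? Two molecules have become one, `C[c:8]1[cH:4][c:2](=[O:3])[c:1](C(F)F)[c:7](C)[o:9]1`, a six-membered ring with one oxygen among its ring atoms. O9 is that ring oxygen, and O3 is a carbonyl oxygen outside the ring.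

In this class two molecules become one; for both reaction energies the reactant side's energy is taken off the product side's: a difference between the separate, relaxed molecules of the two sides; geometries, harmonic frequencies and energies are all computed at B3LYP-D3(BJ)/def2-SVP in the gas phase; free energies are for ideal gases at 298.15 K, each species at 1 atm. This step's reaction energy is -66.6 kcal/mol in electronic energy and -46.2 kcal/mol in free energy: a correction of +20.4 kcal/mol. +16.5 kcal/mol is the entropy term by itself: two freely moving molecules have become one, which trades translation and rotation for vibration; the remaining +3.9 kcal/mol of the correction comes from zero-point energy and thermal enthalpy. Leaving the class aside and counting all 22,021 computed steps in which two molecules become one, none larger than 28 non-hydrogen atoms, the median correction is +18.1 kcal/mol, four in five from +16.1 kcal/mol to +19.7 kcal/mol; for a similar step of a class not counted here: add 18.1 kcal/mol to its electronic reaction energy; margin 2.0 kcal/mol. That count is mostly of cycloadditions, though, and a whole class of any kind can lie outside its margin, often at about 15 kcal/mol. Set apart as this class, 277 counted steps show a median correction of +18.8 kcal/mol, with +17.5 kcal/mol to +20.1 kcal/mol for four in five; this step lies over that range. On a further step of the class the estimate of the reaction energy in free energy is its electronic reaction energy plus 18.8 kcal/mol, give or take 1.3 kcal/mol (how far that range reaches from its median); both margins are on the correction between the two kinds of energy, neither on the level's own error. Worked on this step, the rule by the count of molecules gives -48.5 kcal/mol; computed: -46.2 kcal/mol; 2.3 kcal/mol apart, outside the count's margin of 2.0 kcal/mol. Worked with the class's median, -66.6 kcal/mol plus 18.8 kcal/mol comes to -47.8 kcal/mol, 1.6 kcal/mol from the computed -46.2 kcal/mol, outside the class's margin of 1.3 kcal/mol; here the class's rule comes nearer.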